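`C[S:9]C.C1CC1[C:2](=[O:4])[O:1][OH:6]`

We need two new bonds, S9-O6 and H6-O4, and we have to break two old ones, O6-H6 and O6-O1, in the step drawn as `C[S:9]C.C1CC1[C:2](=[O:4])[O:1][OH:6]>>C[S:9](C)=[O:6].C1CC1[C:2]([OH:4])=[O:1]`. The step drawn here, read from left to right, is an oxidation of a sulfide or thiophene at sulfur by a peracid.

Let us read the board slowly. On the left stands `C[S:9]C`, where S9 carries two methyl groups and no oxygen. Next to it in the drawing stands the peracid `[O:4]=[C:2]([O:1][OH:6])C1CC1`, with a three-membered carbon ring on C2, and with C2 double-bonded to O4 and single-bonded to O1. O1 is joined to O6, and O6 carries H6. On the right, `C[S:9](C)=[O:6]` has O6 on S9, and `[O:1]=[C:2]([OH:4])C1CC1` has the former H6 on O4. So O6 changes partners from O1 to S9, and H6 changes partners from O6 to O4. C2 stays bonded to both of its oxygens, but these two swap roles in the drawing: O1-C2 rises to a double bond and C2-O4 drops to a single bond. The three-membered ring on C2 and the two methyl groups on S9 are drawn alike on both sides of the arrow.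

The drawing leaves the energies and the sequence of these changes open, and those are what we now follow along the path. Two conventions go on the board. What follows is electronic energy at B3LYP-D3(BJ)/def2-SVP in the gas phase wherever nothing else is named, with each barrier counted from the complex of the two partners. For the bonds, the bond orders are of Wiberg's kind, in the IAO basis.

We keep our eyes on S9, O6, O1 and H6 as we walk the path. At 3% of the stretch of the path in which the bonds change the electronic energy at B3LYP-D3(BJ)/def2-SVP in the gas phase is 7.1 kcal/mol above the complex of the two partners, with S9-O6 at 2.52 Å (bond order 0.09), H6-O4 at 1.77 Å (0.09), O6-H6 at 0.99 Å (0.75), O6-O1 at 1.49 Å (0.88).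

Where does the transition state lie? The transition state lies at 44% of the stretch of the path in which the bonds change. How high is it? The saddle point has a barrier of 13.3 kcal/mol in electronic energy above the complex of the two partners at B3LYP-D3(BJ)/def2-SVP in the gas phase. Beside it we write a barrier of 20.2 kcal/mol in electronic energy above the complex of the two partners at ωB97M-V/def2-TZVP//B3LYP-D3(BJ)/def2-SVP in the gas phase. How far have the four bonds come there? The four forming and breaking bonds have made 28% of their change in bond order at the transition state, on average: by that measure (under 40% early, over 60% late) it is early; where it lies on the way, in per cent of the stretch, is another measure.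

Do the bonds change together or one after the other? Along the path H6-O4 lags behind S9-O6, and along the path O6-O1 changes before O6-H6. And where on the stretch do the two bonds from O6 to its heavy neighbours pass their midpoints? S9-O6 is half changed at 54% of the stretch of the path in which the bonds change, and O6-O1 is half changed at 44% of that stretch. H6 has two bonds of its own to watch. Along the path H6-O4 and O6-H6 change together.

We go on along the path and read O6-O1, S9-O6, O6-H6 and H6-O4 again. At 77% of the stretch of the path in which the bonds change the electronic energy at B3LYP-D3(BJ)/def2-SVP in the gas phase is 7.1 kcal/mol above the complex of the two partners, with S9-O6 at 1.79 Å (bond order 0.82), H6-O4 at 1.54 Å (0.24), O6-H6 at 1.07 Å (0.62), O6-O1 at 2.15 Å (0.16). At 77% of that stretch the path is not yet at its end: the energy there lies 50.9 kcal/mol above the minimum at the product end of the path. The whole step has a -43.8 kcal/mol reaction energy in electronic energy between the minima at the two ends of the path at B3LYP-D3(BJ)/def2-SVP in the gas phase. Oxidised sulfur needs a larger basis than def2-SVP. On the same geometries the more reliable ωB97M-V/def2-TZVP gives this step a reaction energy of -53.9 kcal/mol.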